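`COc1ccc([C:3]2=[CH:7][CH2:2][O:8][C:4](=O)[C@@H:5]2C)cc1>>COc1ccc(/[C:3]([CH:7]=[CH2:2])=[CH:5]/C)cc1.O=[C:4]=[O:8]`

`C[C@H:5]1[C:4](=O)[O:8][CH2:2][CH:7]=[C:3]1F>>C/[CH:5]=[C:3](/F)[CH:7]=[CH2:2].O=[C:4]=[O:8]`

Taken from left to right as drawn, the one reaction is a retro-hetero-Diels-Alder loss of carbon dioxide from a 3,6-dihydro-2-pyranone to a diene and so is the other.

One swap separates the two: the 4-methoxyphenyl member carries a 4-methoxyphenyl group on C3, and the fluoro member carries a fluorine atom there. On the left-hand side of each member stands one molecule, a six-membered ring with one ring oxygen and a carbonyl group. On the right-hand side stand two molecules, an open-chain diene and carbon dioxide.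

The bond changes are the same in both members. C5-C4 and C2-O8 break, and the ring is open on the right-hand side. Three double bonds appear that the left-hand side lacks: C5-C3 rises to a double bond, C7-C2 rises to a double bond, and O8-C4 rises to a double bond. C3-C7 drops to a single bond. The carbons C2, C7, C3 and C5 make up the diene chain, while C4, O8 and the carbonyl oxygen make up the carbon dioxide.

The changed group sits directly on C3 on both sides, and C3 is itself an atom whose bonds change, through C5-C3 and C3-C7. On the right-hand side, C3 is an inner carbon of the diene chain. C5, the neighbour of C3, carries the broken bond C5-C4. C2, one atom beyond C7, carries the broken bond C2-O8.

The level B3LYP-D3(BJ)/def2-SVP and the gas phase are common to the four reaction energies; either member's reaction energy is a difference between the separate, relaxed molecules of the two sides: right-hand side less left-hand side; the same structures, optimised at B3LYP-D3(BJ)/def2-SVP, are used for both kinds of energy, and the harmonic frequencies come from that level; lower means further towards the negative; at 1.0 kcal/mol or less apart, two reaction energies are too close to call; free energy is meant at 298.15 K, with each molecule as an ideal gas at 1 atm; where one molecule becomes two, vibration is traded for the free motion of a further molecule, and the entropy so gained puts the reaction energy in free energy below the electronic one.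

In electronic energy, 3.6 kcal/mol is computed as the reaction energy of the 4-methoxyphenyl member, 0.2 kcal/mol as that of the fluoro member, so that the fluoro member lies 3.4 kcal/mol lower.

The reaction energies in free energy are -11.2 kcal/mol (the 4-methoxyphenyl member) and -14.2 kcal/mol (the fluoro member); the fluoro member's reaction energy is the lower of the two, by 3.0 kcal/mol.

On paper, the fluoro member's reaction forwards and the 4-methoxyphenyl member's backwards add up to an exchange, whose energy is the fluoro member's reaction energy less the 4-methoxyphenyl member's.

From electronic energy to free energy, -14.8 kcal/mol is the shift of the 4-methoxyphenyl member's reaction energy and -14.4 kcal/mol that of the fluoro member's; with its sign, the difference is -3.4 kcal/mol before and -3.0 kcal/mol after the change, 0.4 kcal/mol apart.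

The count for this class covers 300 pairs built from 247 reactions: the median shift of a reaction energy is 14.4 kcal/mol in size, the median change of a difference 0.5 kcal/mol; eight in ten differences change by 1.2 kcal/mol or less; 215 pairs can be ranked in electronic energy, and in free energy the ranking is unchanged in 176, reversed in 1 and lost, as too close, in 38; that count includes this pair.

Looking ahead to the next pair of this class, carry the difference in electronic energy over unchanged; eight times out of ten the difference in free energy lies within 1.2 kcal/mol of that; of the 215 ranked pairs the ranking survives in 176; the 0.5 kcal/mol of a difference compares with 14.4 kcal/mol for a reaction energy on its own: at least double; the 1.2 kcal/mol reflects how the differences scatter, not how accurate the harmonic treatment is.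

Carried over unchanged, this pair's difference would be off by 0.4 kcal/mol, within the 1.2 kcal/mol allowed; in electronic energy as in free energy, the lower reaction energy belongs to the fluoro member.

How often such an estimate holds was counted on some computed cases of the class; for further cases it may hold less often.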